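Which bonds change in the step `[CH:3]#[N+:5][CH2-:8].COC(=O)C1=CC(=O)[CH:9]=[CH:7]C1=O>>COC(=O)C1=CC(=O)[C@@H:9]2[CH:3]=[N:5][CH2:8][C@@H:7]2C1=O`, and what barrier does the calculation give for it? In `[CH:3]#[N+:5][CH2-:8]`, C3 carries one hydrogen and a triple bond to N5, N5 bears the formal positive charge, and C8 is a methylene end with the formal negative charge, singly bound to N5. The partner `COC(=O)C1=CC(=O)[CH:9]=[CH:7]C1=O` is a six-membered ring with two carbonyl groups opposite each other and two ring double bonds. One of these double bonds joins C9 to C7, and each of these two carbons bears one hydrogen and stands next to a ring carbonyl carbon. The other double bond joins a carbon that bears the methyl ester group to a carbon with one hydrogen. The ester-bearing carbon is bonded to the carbonyl carbon beside C7, and the carbon with one hydrogen to the carbonyl carbon beside C9. The ester group therefore sits on neither reacting carbon. As drawn, from left to right, this step is a 1,3-dipolar cycloaddition of a nitrile ylide to an alkene. Two bonds form: C3-C9 joins the hydrogen-bearing end of the ylide to one alkene carbon, and C8-C7 joins the methylene end to the other alkene carbon. C9-C7 drops to a single bond. New in `COC(=O)C1=CC(=O)[C@@H:9]2[CH:3]=[N:5][CH2:8][C@@H:7]2C1=O` is a five-membered ring of C9, C3, N5, C8 and C7, fused to the six-membered ring along C9-C7. In this new ring, C3 keeps its hydrogen and bears a double bond to N5, which is neutral as drawn. C8 is a methylene group between N5 and C7, and C7 and C9 are stereocentres with one hydrogen each. On geometries from B3LYP-D3(BJ)/def2-SVP throughout: electronic energies in the gas phase, with barriers from the complex of the two partners. From the separated molecules this step's barrier at B3LYP/def2-SVP reads 1.0 kcal/mol; they first bind to a complex 3.4 kcal/mol below them, and from that complex the barriers here are counted. One caution: in a basis of this size each partner borrows the other's basis functions once the two are close, which lowers the complex and the transition state by a few kcal/mol against the separated molecules (basis-set superposition). This step's barrier is 4.4 kcal/mol at B3LYP/def2-SVP and 3.6 kcal/mol at B3LYP-D3(BJ)/def2-SVP: it moves by -0.8 kcal/mol. Among the 193 steps of its class computed alike the median move is -2.3 kcal/mol; between -3.2 kcal/mol and -1.1 kcal/mol lie eight of ten: this step lies over the upper end of that span. For a next step of this class computed alike: add the class's median to the barrier at B3LYP/def2-SVP and allow for 1.2 kcal/mol: in eight of ten or more of these steps the sum lay that near the barrier at B3LYP-D3(BJ)/def2-SVP. For this step the sum is 2.1 kcal/mol and the barrier at B3LYP-D3(BJ)/def2-SVP 3.6 kcal/mol: 1.5 kcal/mol apart, outside the allowance; without the median added the miss is 0.8 kcal/mol; this step is one of the 193 steps counted.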